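The phenoxy member: `COC(=O)[C:9]1=[C:5](Oc2ccccc2)[N:2](C)[C:4](=[O:7])[C:6]1=[O:1]>>COC(=O)[C:9](/[C:5](Oc1ccccc1)=[N:2]/C)=[C:6]=[O:1].[C-:4]#[O+:7]`

The 2-fluorophenyl member: `COC(=O)[C:9]1=[C:5](c2ccccc2F)[N:2](C)[C:4](=[O:7])[C:6]1=[O:1]>>COC(=O)[C:9](/[C:5](c1ccccc1F)=[N:2]/C)=[C:6]=[O:1].[C-:4]#[O+:7]`

The two reactions shown share their class: either one, taken from left to right as drawn, is a loss of carbon monoxide from a pyrrole-2,3-dione to an imidoylketene.

The single change between the two structures is the group on C5: a phenoxy group in the phenoxy member, a 2-fluorophenyl group in the 2-fluorophenyl member. The left-hand side of each reaction is one molecule, a five-membered ring of four carbons and one nitrogen that carries two neighbouring carbonyl groups. The right-hand side is two molecules: an open-chain imidoylketene and carbon monoxide. Two bonds break, the same two in both members: N2-C4 and C4-C6. With both gone, C4 and O7 stand apart as carbon monoxide, in which C4-O7 is a triple bond in place of the double bond of the left-hand side. The right-hand side joins no pair of atoms that was unbonded on the left-hand side. In the imidoylketene, N2-C5 rises to a double bond, C6-C9 rises to a double bond, and C9-C5 drops to a single bond. C6 is now bonded to C9 and O1 alone. The changed group sits on C5 on both sides, bonded through its oxygen in the phenoxy member and through a ring carbon in the 2-fluorophenyl member. C5 is itself an atom whose bonds change, at N2-C5 and C9-C5, and it stands next to N2, an end of the broken N2-C4 bond. The fluorine of the 2-fluorophenyl group stands three bonds away from C5.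

Lower means further towards the negative; at 1.0 kcal/mol or less apart, two reaction energies are too close to call; either member's reaction energy is a difference between the separate, relaxed molecules of the two sides: right-hand side less left-hand side; what is compared throughout is the reaction energy at B3LYP-D3(BJ)/def2-SVP in the gas phase; structures are not part of the comparison: reactants and products are those of B3LYP-D3(BJ)/def2-SVP, and so are the harmonic frequencies; the conditions behind a free energy are an ideal gas at 1 atm for each molecule, and 298.15 K; one molecule ends as two in both reactions: translation and rotation are gained at the cost of vibration, a gain of entropy that the free energy counts and the electronic energy does not.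

In electronic energy the reaction energy of the phenoxy member is 36.7 kcal/mol and that of the 2-fluorophenyl member 39.1 kcal/mol: a difference of 2.4 kcal/mol, and the phenoxy member lies lower.

The reaction energies in free energy are 20.6 kcal/mol (the phenoxy member) and 22.8 kcal/mol (the 2-fluorophenyl member), so that the phenoxy member lies 2.2 kcal/mol lower.

On paper, the 2-fluorophenyl member's reaction forwards and the phenoxy member's backwards add up to an exchange, whose energy is the 2-fluorophenyl member's reaction energy less the phenoxy member's.

As the kind of energy changes, the phenoxy member's reaction energy shifts by -16.1 kcal/mol, the 2-fluorophenyl member's by -16.3 kcal/mol; the difference was +2.4 kcal/mol and becomes +2.2 kcal/mol: a change of 0.2 kcal/mol.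

In this class, where 202 pairs of 139 reactions are counted, a reaction energy shifts by 16.5 kcal/mol in the median, a difference by 0.4 kcal/mol (sizes only); eight in ten differences change by 0.8 kcal/mol at most; 150 pairs can be ranked in electronic energy, and in free energy the ranking is unchanged in 144, reversed in none and lost, as too close, in 6; this pair was itself counted.

For a pair of the class that was not counted, no correction is applied: the difference in electronic energy is taken over in free energy, and eight times out of ten that misses by 0.8 kcal/mol or less; the lower member stays the lower in 144 of 150 pairs that can be ranked; for a single reaction energy the median shift is 16.5 kcal/mol, two times the difference's 0.4 kcal/mol or more; the accuracy of the harmonic treatment is not what these counts test.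

In this pair the difference changes by 0.2 kcal/mol, within the rule's 0.8 kcal/mol; and the phenoxy member keeps the lower reaction energy from electronic energy to free energy.

How often such an estimate holds was counted on some computed cases of the class; for further cases it may hold less often.

B3LYP-D3(BJ)/def2-SVP puts the electronic reaction energies too high: on the same geometries ωB97M-V/def2-TZVP gives +26.6 kcal/mol for the phenoxy member and +28.4 kcal/mol for the 2-fluorophenyl member.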